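The forecaster reasoned from `c1ccc([N+:2](=[CH2:6])[O-:8])cc1.FC(F)(F)C(F)(F)[CH:1]=[CH2:7]>>FC(F)(F)C(F)(F)[C@H:1]1[CH2:6][N:2](c2ccccc2)[O:8][CH2:7]1` that both new bonds would grow in one movement. The step drawn here, read from left to right, is a 1,3-dipolar cycloaddition of a nitrone to an alkene. Partner A is `[CH2:6]=[N+:2]([O-:8])c1ccccc1`, which bears N2, C6 and O8, and partner B is `[CH2:7]=[CH:1]C(F)(F)C(F)(F)F`, which bears C1 and C7.

A chemist reading the drawing sees a phenyl group on N2, a formal plus on that nitrogen and a formal minus on O8, with C6 as a bare methylene end. On partner B the pentafluoroethyl group stands on C1, and C7 is the terminal methylene. In the product C6 is joined to C1 and O8 to C7, and the ring of five atoms holds C1, C6, N2, O8 and C7. C6-N2 drops to a single bond, and C1-C7 drops to a single bond. The phenyl group stays on N2 and the fluorinated chain stays on C1.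

The forecaster reasoned that the pentafluoroethyl group would pull electrons out of the alkene and lower its empty orbital. It expected this pull to make C7 the more electrophilic end. The forecaster expected the largest lobe of the nitrone's filled orbital to lie on O8, and it reasoned that O8 should be drawn toward C7. The phenyl group on N2 was thought to dull the nitrone slightly. The forecaster expected the fluorinated chain on C1 to get in the way of C6 as it came in. It concluded that O8-C7 should be the shorter of the two new bonds at the transition state, and that C6-C1 should stay the longer. The forecaster argued that the good electronic match should keep the barrier from the complex down, and that the chain on C1 should push it back up. The forecaster judged that both new bonds should still be short of their product lengths yet beyond plain contact, and that the transition state should sit in the central region of the path.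

Now to the shape of the path itself. The path has a single stage, and the saddle point has a single imaginary frequency of 341i cm-1. How far apart are the reacting atoms there? The optimised structure has a C6-C1 distance of 2.25 Å at the transition state. The forecast of 2.30 Å for C6-C1 was 0.05 Å too long, which counts as a hit. At the oxygen end, the same structure has an O8-C7 distance of 2.09 Å. The forecast of 2.05 Å for O8-C7 was 0.04 Å too short, which counts as a hit. The finished ring has a C6-C1 distance of 1.55 Å at the product end of the path and an O8-C7 distance of 1.44 Å. In the motion across the saddle point, C6-C1 makes up 59% of the stretching of the two forming bonds in the imaginary mode, and O8-C7 makes up 41% of the stretching of the two forming bonds in the imaginary mode.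

Distances are one measure of a bond, and the bonding itself is another. The charges are IAO charges and the bond orders are of Wiberg's kind, in the IAO basis, at B3LYP-D3(BJ)/def2-SVP. The bond order of C6-C1 at the transition state, 0.34, and that of O8-C7, 0.35, are about the same. Inside the partners, the calculation has a bond order of 1.38 for C6-N2 at the transition state, a bond order of 1.53 for C1-C7 and a bond order of 1.21 for N2-O8. How far have the new bonds come? C6-C1 has made 34% of its change in bond order, and O8-C7 has made 35% of its change in bond order. The two forming bonds have made 34% of their change in bond order on average. The blind forecast that the transition state would be central does not hold: the transition state is early.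

Between the two molecules, partner A has given up 0.05 e of charge at the transition state, and partner B has taken up 0.05 e of charge at the transition state.

That leaves the cost of the step, which is what a chemist planning to make this ring asks about. Energies are given in electronic energy with zero-point energy at ωB97M-V/def2-TZVP//B3LYP-D3(BJ)/def2-SVP in the gas phase and a barrier is counted from the complex of the two partners, unless something else is named. Over the full step the calculated result is a reaction energy that comes to -30.8 kcal/mol between the minima at the two ends of the path, in electronic energy with zero-point energy at ωB97M-V/def2-TZVP//B3LYP-D3(BJ)/def2-SVP in the gas phase. For the climb to the saddle point, the calculation gives a barrier that comes to 11.5 kcal/mol above the complex of the two partners, in electronic energy with zero-point energy at ωB97M-V/def2-TZVP//B3LYP-D3(BJ)/def2-SVP in the gas phase. The blind forecast of 13.0 kcal/mol for the barrier in electronic energy with zero-point energy above the complex of the two partners at ωB97M-V/def2-TZVP//B3LYP-D3(BJ)/def2-SVP in the gas phase was 1.5 kcal/mol too high, which counts as a hit.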